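I begin with what sits around sulfur in the drawing: `O=C[C:6]1=[CH:1][CH:5]=[CH:2][CH2:8][S:4](=O)(=O)[CH2:9]1>>O=C[C:6](/[CH:1]=[CH:5]\[CH:2]=[CH2:8])=[CH2:9].O=[S:4]=O`. S4 carries two oxygens and sits between two methylene carbons, C8 and C9. C9 is bonded to C6, and C6 carries the formyl group. C8 is bonded to C2, and C2 bears only a hydrogen. C6 and C1 share a ring double bond, and so do C2 and C5. The ring of the reactant has seven members.

As drawn, from left to right, this step is a cheletropic loss of sulfur dioxide from a 2,7-dihydrothiepine 1,1-dioxide to a hexa-1,3,5-triene whose middle double bond is cis along the chain.

I commit to the bond list. C8-S4 and C9-S4 break, and sulfur dioxide leaves. C6-C9, C5-C1 and C8-C2 rise to double bonds. C1-C6 and C2-C5 drop to single bonds.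

Here is what one would expect from the structures. The forecaster reasoned that the formyl group was the one asymmetry. It reasoned that C9-S4 sat next to the carbon with the carbonyl. It thought that the growing C6-C9 double bond would gain conjugation with the carbonyl as C9 detached. The forecaster expected C9-S4 to run ahead of C8-S4 along the path. The forecaster expected one concerted transition state, with the second cleavage inside the same barrier region. The forecaster argued that stretching two strong bonds would push the transition state toward the middle. The forecaster concluded that it would be central. The forecaster guessed a barrier suited to a thermally accessible step.

I follow the path now. Energies are given in electronic energy at B3LYP-D3(BJ)/def2-SVP in the gas phase, unless something else is named, and a barrier is counted from the minimum at the reactant end of the path. Charges are IAO charges and bond orders are Wiberg bond orders in the IAO basis.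

I watch C8-S4 and C9-S4 on the climb: at 26% of the stretch of the path in which the bonds change the electronic energy at B3LYP-D3(BJ)/def2-SVP in the gas phase is 14.1 kcal/mol above the minimum at the reactant end of the path, with C8-S4 at 2.20 Å (bond order 0.47), C9-S4 at 2.06 Å (0.55).

Where does the transition state lie? The transition state lies at 48% of the stretch of the path in which the bonds change. On its place among the bond changes, the blind forecast that the transition state would be central does not hold: judged by how far the bond changes have come at the transition state, 66% on average (under 40% early, over 60% late), the transition state is late; the per cent of the stretch says where it lies on the way, which is another measure.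

How high is it? The calculation has a barrier in electronic energy above the minimum at the reactant end of the path at ωB97M-V/def2-TZVP//B3LYP-D3(BJ)/def2-SVP in the gas phase that comes to 36.1 kcal/mol. Beside it stands a barrier in electronic energy above the minimum at the reactant end of the path at B3LYP-D3(BJ)/def2-SVP in the gas phase that comes to 20.1 kcal/mol. The blind forecast of 30.0 kcal/mol for the barrier in electronic energy above the minimum at the reactant end of the path at B3LYP-D3(BJ)/def2-SVP in the gas phase lies 9.9 kcal/mol over the calculated value.

Do C8-S4 and C9-S4 change together or one after the other? C8-S4 reaches half of its change at 35% of the stretch of the path in which the bonds change, and C9-S4 reaches half of its change at 41% of that stretch. The blind forecast that C9-S4 would change before C8-S4 along the path is one that the numbers lean against: they put C8-S4 ahead, though not by enough on every measure for a firm call.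

Next I check C8-S4 and C9-S4 again: at 50% of the stretch of the path in which the bonds change the electronic energy at B3LYP-D3(BJ)/def2-SVP in the gas phase is 20.0 kcal/mol above the minimum at the reactant end of the path, with C8-S4 at 2.47 Å (bond order 0.21), C9-S4 at 2.35 Å (0.27).

At 50% of that stretch the path is not yet at its end: the energy there lies 7.9 kcal/mol above the minimum at the product end of the path. The calculation gives a reaction energy in electronic energy between the minima at the two ends of the path at B3LYP-D3(BJ)/def2-SVP in the gas phase that comes to 12.1 kcal/mol. The blind forecast that the path would run in one stage holds: the path runs in one stage. This step's reaction energy is better taken from ωB97M-V/def2-TZVP, which on the same geometries gives +22.4 kcal/mol.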